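A: On seeing `[O-][S@+](Cc1cs[c:5]([Cl:9])n1)C(c1ccccc1)c1ccccc1.C[S-:3]>>C[S:3][c:5]1nc(C[S@@+]([O-])C(c2ccccc2)c2ccccc2)cs1.[Cl-:9]`, the forecaster thought C5 the most electrophilic ring carbon. It reasoned that C5 sits between the ring nitrogen and the ring sulfur, and that the nitrogen could take up much of the incoming negative charge.

B: The step is an attack of an anion at a halogen-bearing aromatic carbon. What did it make of the barrier?

A: It reasoned that the sulfinyl group at the far side of the ring would help only through induction. It expected the thiolate to gain stabilisation near the polarised sulfinyl group. It reasoned that part of this gain would be given up at C5, which would raise the barrier. It also judged methanethiolate to be a soft, fairly stabilised anion and, mistakenly, not a very strong nucleophile; such thiolates are in fact strong nucleophiles.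

B: And how did it picture the two changing bonds?

A: Chloride should be a clearly better leaving group than thiolate. The forecaster expected an early to central transition state on that account. It reasoned that the forming C5-S3 should be long there, well above its final length. It expected a moderate stretch of C5-Cl9, since much of the charge should go into the ring.

B: Then let us have the calculation. What are its terms?

A: The scale is gas-phase free energy (Grimme's treatment of low modes, 1 atm and 298 K), from the two partners' complex, save where noted. The source of both geometries and energies is the neural network potential OrbMol v2.

B: What does the whole step release?

A: The two sides differ by a -29.8 kcal/mol reaction energy, from start to end of the path, where the products stay together as one complex.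

B: How high is the climb?

A: The computation returns a 14.0 kcal/mol barrier. The blind guess of 17.0 kcal/mol for the barrier proved 3.0 kcal/mol too high. The barrier is that of one starting conformer.

B: How far have the two bonds changed at the transition state?

A: GFN2-xTB provided both the charges and the Wiberg bond orders. The structure there carries a bond order of 0.28 for C5-S3 at the saddle and a bond order of 0.96 for C5-Cl9.

B: Now the distances, beginning with the new bond.

A: The product has C5-S3 of length 1.74 Å at the end of the path, and the saddle point has C5-S3 of length 2.66 Å at the transition state. The forecast of 2.20 Å for C5-S3 was 0.46 Å too short.

B: And the bond to chlorine?

A: The optimised reactant side has C5-Cl9 of length 1.73 Å at the reactant end, and the saddle point has a C5-Cl9 distance of 1.74 Å in the transition state. The forecast of 1.95 Å for C5-Cl9 turned out 0.21 Å too long. The potential mimics ωB97M-V in def2-TZVPD. To match DFT on like steps, the energy of the saddle point was lowered by three tenths of a kcal/mol.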